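`O=[S:7]1(=O)[CH2:6][CH:4]=[CH:1][CH2:5]1>>O=[S:7]=O.[CH2:6]=[CH:4][CH:1]=[CH2:5]`

`O=[S:7]1(=O)[CH2:6][CH:4]=[C:1](F)[CH2:5]1>>O=[S:7]=O.F[C:1]([CH:4]=[CH2:6])=[CH2:5]`

Taken from left to right as drawn, the one reaction is a cheletropic loss of sulfur dioxide from a 3-sulfolene to a diene and so is the other.

The hydrogen member and the fluoro member each have on the left-hand side a single five-membered ring of one sulfur atom and four carbon atoms. In that ring S7 carries two oxygen atoms and is bonded to C6 and C5, while C4 and C1 share the ring's double bond. The right-hand side of each holds two separate molecules: sulfur dioxide and an open chain of four carbon atoms running C6, C4, C1, C5. C6-S7 and C5-S7 break. C6-C4 rises to a double bond, C1-C5 rises to a double bond, and C4-C1 drops to a single bond. The one group changed stands on C1 on both sides: a hydrogen atom in the hydrogen member, a fluorine atom in the fluoro member. C1 is itself an atom of C4-C1 and C1-C5, and it is next to C5, one end of the broken C5-S7 bond.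

Lower means more negative or less positive, and a lower member is named only where the two differ by more than 1.0 kcal/mol; the same structures, those optimised in the gas phase, are used in both media; both reaction energies are defined alike: the difference between the separate, relaxed molecules of the two sides, with the left-hand side subtracted; neither the kind of energy nor the level changes: each number is an electronic reaction energy at B3LYP-D3(BJ)/def2-SVP.

In the gas phase, 6.0 kcal/mol is computed as the reaction energy of the hydrogen member, 2.9 kcal/mol as that of the fluoro member; the fluoro member's reaction energy is the lower of the two, by 3.1 kcal/mol.

In a conductor-like polarizable continuum model of toluene the reaction energy of the hydrogen member is 8.1 kcal/mol and that of the fluoro member 4.6 kcal/mol; the two differ by 3.5 kcal/mol, with the fluoro member the lower.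

The fluoro member's reaction energy less the hydrogen member's equals the energy of an exchange on paper, in which the fluoro member's reaction runs forwards and the hydrogen member's backwards.

From the gas phase to the conductor-like model of toluene, +2.1 kcal/mol is the shift of the hydrogen member's reaction energy and +1.7 kcal/mol that of the fluoro member's; the difference between the two changes by 0.4 kcal/mol, from -3.1 kcal/mol to -3.5 kcal/mol.

From 285 reactions of this class 365 pairs were formed and counted: one reaction energy shifts by 1.7 kcal/mol and a pair's difference by 0.2 kcal/mol (median sizes); in eight pairs out of ten the difference changes by 0.5 kcal/mol at most; of 269 pairs with a lower member in the gas phase, that member is still the lower in the conductor-like model of toluene in 262, the other one in none, and the call is too close in 7; this pair is part of that count.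

If a further pair from the class is to be judged, the difference in the gas phase serves as the estimate in the conductor-like model of toluene, to within 0.5 kcal/mol eight times out of ten; the ranking is kept in 262 of 269 ranked pairs; one reaction energy alone shifts by 1.7 kcal/mol in the median, at least double the 0.2 kcal/mol of a difference; whether the continuum model is right in itself, these counts do not say.

The rule, applied to this pair, misses by 0.4 kcal/mol, within the 0.5 kcal/mol allowed; the ranking is the same both times: the fluoro member lies lower in the gas phase and in the conductor-like model of toluene.

How often such an estimate holds was counted on some computed cases of the class; for further cases it may hold less often.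

The gas-phase reaction energies are better taken from ωB97M-V/def2-TZVP, which on the same geometries gives +16.6 kcal/mol for the hydrogen member and +13.6 kcal/mol for the fluoro member.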